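Which bonds have to be made and broken in `COC(=O)[C:5]1=[CH:1][CH:7]=[CH:3]C1.FC(F)(F)[CH:8]=[O:2]>>COC(=O)[C@@:5]12C[C@@H:3]([CH:7]=[CH:1]1)[O:2][C@H:8]2C(F)(F)F`?

The step drawn here, read from left to right, is a hetero-Diels-Alder reaction of a diene with a heterodienophile.

Two bonds form, C5-C8 and C3-O2, and they join the two molecules at both ends of the diene. What is gone on the product side are the double bonds of the reactants. C5-C1 drops to a single bond and C7-C3 drops to a single bond, while C1-C7 rises to a double bond. In the other partner, C8-O2 drops to a single bond.

Now the molecules themselves. The diene is `COC(=O)[C:5]1=[CH:1][CH:7]=[CH:3]C1`, a five-membered carbon ring in which C5, C1, C7 and C3 stand in a row and one methylene carbon links C3 back to C5. C5 carries a methyl ester group and has no hydrogen, whereas C1, C7 and C3 carry one hydrogen each. The heterodienophile is `[O:2]=[CH:8]C(F)(F)F`, trifluoroacetaldehyde: C8 carries one hydrogen and a trifluoromethyl group, and O2 is its carbonyl oxygen, with no other substituent.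

The product is the bicycle `COC(=O)[C@:5]12[CH:1]=[CH:7][C@H:3](C1)[O:2][C@H:8]2C(F)(F)F`. C5 and C3 are its bridgeheads, and three bridges join them: the methylene carbon, the two-atom chain through C1 and C7, and the two-atom chain through C8 and O2. In it, C5 has four carbon neighbours: the ester carbon, the methylene carbon, C1 and C8. O2 is now an ether oxygen between C3 and C8. The drawing fixes the configuration at C5, C3 and C8.

The two levels differ in how the energy is computed, not in the structures: the geometries are those of B3LYP-D3(BJ)/def2-SVP; all energies are electronic energies in the gas phase; reaction energies are differences between the separate, relaxed molecules of the two sides.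

This step's reaction energy reads -13.8 kcal/mol at B3LYP-D3(BJ)/def2-SVP and -5.4 kcal/mol at B3LYP-D3(BJ)/def2-TZVP: a shift of +8.4 kcal/mol.

Within the class, over 648 counted steps, the median shift is +6.6 kcal/mol, with eight of ten between +4.2 kcal/mol and +7.8 kcal/mol; this step is among those counted and lies over that span.

As to a further step of the class, add 6.6 kcal/mol to the value at B3LYP-D3(BJ)/def2-SVP, and the result estimates that step's reaction energy at B3LYP-D3(BJ)/def2-TZVP, allowing 2.4 kcal/mol (how far that span reaches from its median); such a margin covers the move from one level to the other and says nothing of the error left at the second.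

Worked on this step, -13.8 kcal/mol plus 6.6 kcal/mol makes -7.2 kcal/mol; at B3LYP-D3(BJ)/def2-TZVP the calculation gives -5.4 kcal/mol, 1.8 kcal/mol away, inside the margin; a step beyond the span's end nearer the median can still lie inside the margin, which is the span's longer side. B3LYP-D3(BJ)/def2-TZVP puts this step's reaction energy too high: on the same geometries ωB97M-V/def2-TZVP gives -16.2 kcal/mol.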